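What stays the same in both reactions is the reacting chain, written out for the cyano member as `C[C:4]#[N+:7][CH-:5][C:10](C#N)=[C:3](C)[CH3:6]>>C/[CH:4]=[N:7]/[CH:5]=[C:10](/C#N)[C:3](C)=[CH2:6]`. In each reactant, N7 carries a formal positive charge and C5 a formal negative charge, and each product is drawn with neither. The chain runs from C6 through C3, C10, C5 and N7 to C4, and the same event happens along it in both members: H6-C6 breaks and H6-C4 forms. In the same step, C6-C3 rises to a double bond, C3-C10 drops to a single bond, C10-C5 rises to a double bond and N7-C4 drops from a triple to a double bond.

One group differs, and it stands on C10: a cyano group in `C[C:4]#[N+:7][CH-:5][C:10](C#N)=[C:3](C)[CH3:6]`, a propyl group in `C[C:4]#[N+:7][CH-:5][C:10](CCC)=[C:3](C)[CH3:6]`. The rest of the two structures is identical. C10 neither gains nor loses a bond to the moving hydrogen. Two bonds separate it from C6, and three separate it from C4, with C3 and C5 as its neighbours in the chain. Does a change at this position reach the barrier? Does it reach the two bonds of H6? Does it reach the end of the step?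

Throughout, energies are given in electronic energy at ωB97M-V/def2-TZVP//B3LYP-D3(BJ)/def2-SVP in the gas phase and a barrier is counted from the reactant at its lowest located minimum, unless something else is named. For the first question, the calculation has an answer: going from the cyano member to the propyl member raises the barrier in electronic energy above the reactant at its lowest located minimum at ωB97M-V/def2-TZVP//B3LYP-D3(BJ)/def2-SVP in the gas phase by 1.7 kcal/mol, from 14.0 kcal/mol to 15.7 kcal/mol.

Now to the transition state of each member. C6 stands two bonds from C10, and the next question goes to H6-C6: how long is it in each member, set against H6-C4? H6-C4 at the transition state of the cyano member, 1.44 Å, is longer than H6-C6, 1.30 Å, and H6-C6 at the transition state of the propyl member, 1.30 Å, is shorter than H6-C4, 1.44 Å.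

Bond orders are Wiberg bond orders in the IAO basis, at B3LYP-D3(BJ)/def2-SVP. On that measure, how far has each of the two bonds come? At the transition state of the cyano member, H6-C6 and H6-C4 are about equally far along, and at the transition state of the propyl member, H6-C6 and H6-C4 are about equally far along. Placed along the whole path, the transition state is central in both members. Set side by side, the two members are about the same in the H6-C4 distance, the H6-C6 distance, the share of its change in bond order that H6-C4 has made and the share of its change in bond order that H6-C6 has made, all at the transition state.

The end of the step is the remaining question, and for the products, the reaction energy in electronic energy between the reactant and the product, each at its lowest located minimum at ωB97M-V/def2-TZVP//B3LYP-D3(BJ)/def2-SVP in the gas phase for the cyano member, -26.0 kcal/mol, and that for the propyl member, -26.0 kcal/mol, are about the same. One further pair of barriers stands beside the first: the barrier in electronic energy above the reactant at its lowest located minimum at B3LYP-D3(BJ)/def2-SVP in the gas phase for the cyano member, 12.1 kcal/mol, and that for the propyl member, 13.1 kcal/mol, are about the same.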